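The bonds to be made and broken are read from the labelled reaction `[CH:7]#[N+:8][CH2-:3].COC(C[C:1]#[CH:5])OC>>COC(C[C:1]1=[CH:5][CH:7]=[N:8][CH2:3]1)OC`. As drawn, from left to right, this step is a 1,3-dipolar cycloaddition of a nitrile ylide to an alkyne. The ylide `[CH:7]#[N+:8][CH2-:3]` is a chain of three heavy atoms: C7 carries one hydrogen and is triply bonded to N8, which bears the formal positive charge, and N8 is singly bonded to C3, a methylene end with the formal negative charge. The alkyne `COC(C[C:1]#[CH:5])OC` is terminal: C5 carries one hydrogen, and C1 carries a methylene group bonded to a carbon with two methoxy groups. Two bonds form: C7-C5 joins the hydrogen-bearing end of the ylide to the terminal alkyne carbon, and C3-C1 joins the methylene end to the substituted alkyne carbon. No bond breaks outright: C5-C1, triple in the alkyne, is a double bond in the product `COC(C[C:1]1=[CH:5][CH:7]=[N:8][CH2:3]1)OC`, and the carbon-nitrogen triple bond of the ylide is a double bond there. The product is neutral and holds a five-membered ring of C1, C5, C7, N8 and C3, with C3 as a methylene carbon between N8 and C1. The zero of every barrier is the separated molecules; the structures are the gas-phase ones throughout, and a solvent model is laid on them in single-point calculations; the barriers told here are electronic energies, all at B3LYP-D3(BJ)/def2-SVP. This step has a barrier of 7.4 kcal/mol in the gas phase and one of 8.5 kcal/mol in a conductor-like polarizable continuum model of toluene: a change of +1.1 kcal/mol. Among the steps counted for the class, 305 in all, the median of the shifts is +1.0 kcal/mol, and +0.6 kcal/mol to +1.4 kcal/mol is the span of eight in ten; this step is one of the counted; it lies within that span. Where a further step of this class comes in, the class's rule gives that step's barrier in the conductor-like model of toluene as the one in the gas phase plus 1.0 kcal/mol; the margin that goes with the estimate is 0.4 kcal/mol, the farthest that the span runs from its median; that margin is on the change of medium alone. Carried out on this step, the rule gives 7.4 kcal/mol plus 1.0 kcal/mol, that is 8.4 kcal/mol; in the conductor-like model of toluene the calculation finds 8.5 kcal/mol, so that 0.1 kcal/mol lies between the two, inside the margin; the barrier in the gas phase, left as it is, lies 1.1 kcal/mol from the value computed in the conductor-like model of toluene.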